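The propanoyl member: `CCC(=O)c1ccc[n:5][c:9]1[N:1]=[N+:4]=[N-:2]>>CCC(=O)c1ccc[n:5]2[c:9]1[n:1][n:4][n:2]2`. The (trimethylsilyl)methyl member: `C[Si](C)(C)Cc1ccc[n:5][c:9]1[N:1]=[N+:4]=[N-:2]>>C[Si](C)(C)Cc1ccc[n:5]2[c:9]1[n:1][n:4][n:2]2`. As drawn, from left to right, either reaction is an azide-tetrazole ring closure.

What stays the same is the whole reacting core. Each starting molecule is a pyridine whose ring nitrogen, N5, is bonded to the ring carbon C9, and C9 carries an azide group, the chain N1, N4, N2, attached through N1. As drawn, N4 bears a formal positive charge and the terminal N2 a formal negative charge. In both reactions the end of that chain turns back onto the ring: N5-N2 forms, and the drawing shows no bond that breaks. C9-N1 gains double-bond character. The drawn products carry no formal charges. Each product holds two rings that share one edge: a six-membered ring carried over from the pyridine and a new five-membered ring of four nitrogens and one carbon. C9 has two ring neighbours, N5 and a carbon, and the one changed group stands on that carbon, next to a reacting atom. The propanoyl member has a propanoyl group there, bonded through its carbonyl carbon. The (trimethylsilyl)methyl member has a methylene carbon there, bearing a silicon atom with three methyl groups. Each group passes unchanged into the product.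

A barrier means, for both members, the height above the reactant at its lowest located minimum; each structure is optimised at B3LYP-D3(BJ)/def2-SVP, and the harmonic frequencies are computed on it at the same level; which barrier is the lower is said only for gaps over 1.0 kcal/mol; the level and the medium stay the same throughout: B3LYP-D3(BJ)/def2-SVP, in the gas phase; for the free energies every molecule counts as an ideal gas at 1 atm and 298.15 K. The propanoyl member comes to a barrier of 19.0 kcal/mol in electronic energy, the (trimethylsilyl)methyl member to one of 20.0 kcal/mol, a gap of 1.0 kcal/mol: too close to call. The propanoyl member's barrier stands at 19.2 kcal/mol and the (trimethylsilyl)methyl member's at 20.3 kcal/mol in free energy: the propanoyl member has the lower barrier, by 1.1 kcal/mol. Between electronic energy and free energy the two barriers move by +0.2 kcal/mol (the propanoyl member) and +0.3 kcal/mol (the (trimethylsilyl)methyl member); the gap, the (trimethylsilyl)methyl member's barrier less the propanoyl member's, goes from +1.0 kcal/mol to +1.1 kcal/mol: a move of 0.1 kcal/mol. For the 424 pairs counted in this class, which 368 reactions make up, a gap moves by 0.1 kcal/mol in the median where a barrier moves by 0.3 kcal/mol (sizes alone), and by 0.3 kcal/mol or less in eight pairs of ten; of the 82 pairs whose gap is called in electronic energy, the order in free energy is the same in 79, the reverse in none and too close to call in 3; this pair is among those counted. When a further pair of the class is taken up, the gap in free energy is estimated as the gap in electronic energy, plus or minus 0.3 kcal/mol in eight cases of ten; a single barrier is another matter: its median move, 0.3 kcal/mol, is at least twice the gap's, 0.1 kcal/mol; how true the harmonic treatment is lies outside these numbers. For this pair the gap's move is 0.1 kcal/mol: within the 0.3 kcal/mol that covers eight cases of ten; in electronic energy the two are too close to call; in free energy the propanoyl member has the lower barrier.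

How often such an estimate holds was counted on some computed cases of the class; for further cases it may hold less often.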